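`COC(=O)[C@:4]12[C@@H](C=O)[C@@H](C)[C@H:9]([CH:5]=[N:3]1)[N:2]=[N:6]2`

Start with the drawing. The bridgehead C4 carries the methyl ester and is bonded to N3 and N6. Its neighbour on the saturated bridge carries the aldehyde. The other bridgehead, C9, is bonded to C5 and N2, and its neighbour on the saturated bridge carries the methyl group. N2 and N6 are joined by a double bond, as are C5 and N3.

As drawn, the step runs `COC(=O)[C@:4]12[C@@H](C=O)[C@@H](C)[C@H:9]([CH:5]=[N:3]1)[N:2]=[N:6]2>>COC(=O)[C:4]1=[N:3][CH:5]=[CH:9][C@H](C)[C@@H]1C=O.[N:2]#[N:6]`.

As drawn, from left to right, this step is a retro-Diels-Alder loss of dinitrogen from the bicyclic adduct of an azine and an alkene.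

C4-N6 and N2-C9 break, and the N2 and N6 pair leaves as dinitrogen. In the six-membered ring that remains, C4-N3 rises to a double bond, C9-C5 rises to a double bond, and C5-N3 drops to a single bond.

How high is the climb? The forecaster mistakenly reasoned that the electrons of both breaking bonds would flow into the forming ring, when in fact the ring gains only one pair and the other leaves with the dinitrogen. It argued that the ester on C4 would ease the break at that carbon. It expected dinitrogen as the leaving group to keep the barrier down. One would also expect the reaction to release energy. The forecaster reasoned that the new triple bond and the two new double bonds would more than repay the two lost carbon-nitrogen single bonds. It expected conjugation across the new ring and the ester to add to that gain.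

To put a figure on the climb, here the level is ωB97M-V/def2-TZVP//B3LYP-D3(BJ)/def2-SVP in the gas phase, energies are told in electronic energy and a barrier is measured from the reactant at its lowest located minimum, save where something else is named. The calculation finds a barrier of 10.7 kcal/mol at ωB97M-V/def2-TZVP//B3LYP-D3(BJ)/def2-SVP in the gas phase, in electronic energy, above the reactant at its lowest located minimum.

The blind forecast of 16.0 kcal/mol for the barrier in electronic energy above the reactant at its lowest located minimum at ωB97M-V/def2-TZVP//B3LYP-D3(BJ)/def2-SVP in the gas phase lies 5.3 kcal/mol over the calculated value.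

The first correction brings a barrier of 9.1 kcal/mol at ωB97M-V/def2-TZVP//B3LYP-D3(BJ)/def2-SVP in the gas phase, in electronic energy with zero-point energy, above the reactant at its lowest located minimum. On the geometry's own level, going from electronic energy to electronic energy with zero-point energy at B3LYP-D3(BJ)/def2-SVP in the gas phase lowers the barrier, counted from the reactant at its lowest located minimum, by 1.6 kcal/mol.

One further quantity is the heat taken up at constant pressure on the way to the top of the climb.

Next comes a barrier of 9.3 kcal/mol at ωB97M-V/def2-TZVP//B3LYP-D3(BJ)/def2-SVP in the gas phase, in enthalpy, above the reactant at its lowest located minimum. The matching shift is this: going from electronic energy to enthalpy at B3LYP-D3(BJ)/def2-SVP in the gas phase lowers the barrier, counted from the reactant at its lowest located minimum, by 1.4 kcal/mol.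

Free energy follows, and the harmonic treatment gives a barrier of 9.0 kcal/mol at ωB97M-V/def2-TZVP//B3LYP-D3(BJ)/def2-SVP in the gas phase, in free energy (harmonic, 1 atm), above the reactant at its lowest located minimum. Treating the low modes after Grimme gives a barrier of 9.0 kcal/mol at ωB97M-V/def2-TZVP//B3LYP-D3(BJ)/def2-SVP in the gas phase, in free energy (low modes after Grimme, 1 atm), above the reactant at its lowest located minimum. The standard state is the last setting to vary, with a barrier of 9.0 kcal/mol at ωB97M-V/def2-TZVP//B3LYP-D3(BJ)/def2-SVP in the gas phase, in free energy (harmonic, 1 M), above the reactant at its lowest located minimum and a barrier of 9.0 kcal/mol at ωB97M-V/def2-TZVP//B3LYP-D3(BJ)/def2-SVP in the gas phase, in free energy (low modes after Grimme, 1 M), above the reactant at its lowest located minimum.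

Now the geometries stay put and the method changes. The barrier in electronic energy above the reactant at its lowest located minimum in the gas phase, always with the saddle point and the minima on both sides as optimised at B3LYP-D3(BJ)/def2-SVP, comes to 6.3 kcal/mol at B3LYP-D3(BJ)/def2-SVP, 6.3 kcal/mol at B3LYP-D3(BJ)/6-31G(d), 9.3 kcal/mol at M06-2X/6-311+G(d,p), 11.5 kcal/mol at ωB97X-D/def2-SVP and 10.7 kcal/mol at ωB97M-V/def2-TZVP.

Set against the geometry's own level, going from B3LYP-D3(BJ)/def2-SVP to B3LYP-D3(BJ)/6-31G(d)//B3LYP-D3(BJ)/def2-SVP, in electronic energy in the gas phase, moves the barrier, counted from the reactant at its lowest located minimum, by 0.0 kcal/mol: the two values count as about the same.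

Going from B3LYP-D3(BJ)/def2-SVP to M06-2X/6-311+G(d,p)//B3LYP-D3(BJ)/def2-SVP, in electronic energy in the gas phase, raises the barrier, counted from the reactant at its lowest located minimum, by 3.0 kcal/mol.

Going from B3LYP-D3(BJ)/def2-SVP to ωB97X-D/def2-SVP//B3LYP-D3(BJ)/def2-SVP, in electronic energy in the gas phase, raises the barrier, counted from the reactant at its lowest located minimum, by 5.2 kcal/mol.

The step has a reaction energy of -37.8 kcal/mol at ωB97M-V/def2-TZVP//B3LYP-D3(BJ)/def2-SVP in the gas phase, in electronic energy, between the minima at the two ends of the path. It shows a reaction energy of -37.2 kcal/mol at B3LYP-D3(BJ)/def2-SVP in the gas phase, in electronic energy, between the minima at the two ends of the path. It also shows a reaction energy of -35.8 kcal/mol at ωB97M-V/def2-TZVP//B3LYP-D3(BJ)/def2-SVP in the gas phase, in electronic energy, between the separate, relaxed molecules of the two sides.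

The blind forecast of -48.0 kcal/mol for the reaction energy in electronic energy between the separate, relaxed molecules of the two sides at ωB97M-V/def2-TZVP//B3LYP-D3(BJ)/def2-SVP in the gas phase lies 12.2 kcal/mol under the calculated value.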